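Start with frontier orbital energies, and the two molecules need names for that: partner A is `[N-:9]=[N+:4]=[N:3]c1ccc(Cl)cc1`, which bears N3, N4 and N9, and partner B is `CCN(C)[C:2]#[N:1]`, which bears N1 and C2. Write down the HOMO of partner A at -6.4 eV at B3LYP-D3(BJ)/def2-SVP and the LUMO of partner A at -1.3 eV at B3LYP-D3(BJ)/def2-SVP. Beside them go the HOMO of partner B at -6.6 eV at B3LYP-D3(BJ)/def2-SVP and the LUMO of partner B at 1.0 eV at B3LYP-D3(BJ)/def2-SVP. Keep those levels in mind and go to the structures.

The step as drawn: `Clc1ccc([N:3]=[N+:4]=[N-:9])cc1.CCN(C)[C:2]#[N:1]>>CCN(C)[c:2]1[n:3](-c2ccc(Cl)cc2)[n:4][n:9][n:1]1`.

As drawn, from left to right, this step is a 1,3-dipolar cycloaddition of an organic azide to a cyano group.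

Now read the labels. In partner A the three nitrogens N3, N4 and N9 form a chain, and N3 carries the chlorophenyl ring. In partner B, C2 is triple-bonded to N1 and carries the amine nitrogen with its ethyl and methyl groups. Two bonds form: N3-C2 and N9-N1. They join the two ends of the chain to the two ends of the triple bond. The product has a five-membered ring of one carbon and four nitrogens: C2, N3, N4, N9 and N1. The chlorophenyl ring stays on N3 and the amine nitrogen stays on C2, so both groups sit directly on atoms of the new ring.

Open questions from here: how long are the two new bonds at the saddle point, how far has each come, which partner gives electrons, and how high is the climb?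

Lengths come up straight away. The optimised transition state, where the reacting atoms form a ring of five atoms, has lengths of 2.03 Å for N3-C2 and 1.98 Å for N9-N1 at the transition state. The product has an N3-C2 distance of 1.37 Å at the product end of the path and an N9-N1 distance of 1.35 Å.

How far has each bond come? A convention for what comes: by bond order is meant the Wiberg bond order in the IAO basis, by charge the IAO charge, at B3LYP-D3(BJ)/def2-SVP. In the calculation, the bond order of N3-C2 at the transition state, 0.35, is smaller than that of N9-N1, 0.42. N3-C2 has covered 29% of the way to its product bond order at the transition state, and N9-N1 has covered 33% of the way to its product bond order. The two forming bonds have made 31% of their change in bond order on average. This is an early transition state. At the same point, the other three bonds of the ring show a bond order of 1.36 for N3-N4 at the transition state, a bond order of 2.07 for N4-N9 and a bond order of 2.33 for C2-N1.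

In how many stages do the bonds change? Along the path the bonds change in one stage.

Which partner gives electrons? Across the two partners, the gap from the HOMO of partner A to the LUMO of partner B at B3LYP-D3(BJ)/def2-SVP, 7.4 eV, is larger than the gap from the HOMO of partner B to the LUMO of partner A at B3LYP-D3(BJ)/def2-SVP, 5.3 eV. In the charges, partner B has given up 0.03 e of charge at the transition state, and partner A has taken up 0.03 e of charge at the transition state. And on the two atoms of the new N3-C2 bond? N3 has a charge of -0.27 e on N3 at the reactant end of the path and a charge of -0.19 e on N3 at the transition state. C2 has a charge of 0.19 e on C2 at the reactant end of the path and a charge of 0.23 e on C2 at the transition state.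

How high is the climb to this saddle point? A convention again: energies are given in free energy (harmonic, 1 atm) at ωB97X-D/def2-TZVP//B3LYP-D3(BJ)/def2-SVP in the gas phase and a barrier is counted from the separated molecules, unless something else is named. The climb comes out in the calculation as a 42.5 kcal/mol barrier in free energy (harmonic, 1 atm) above the separated molecules at ωB97X-D/def2-TZVP//B3LYP-D3(BJ)/def2-SVP in the gas phase.

And where does the step end? For the whole step the calculation has a reaction energy of -13.9 kcal/mol in free energy (harmonic, 1 atm) between the separate, relaxed molecules of the two sides at ωB97X-D/def2-TZVP//B3LYP-D3(BJ)/def2-SVP in the gas phase.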